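`c1cncc([C@@H:2]2[CH:1]=[CH:3][CH:8]=[CH:6]2)c1>>c1cncc([C:2]2=[CH:1][CH:3]=[CH:8][CH2:6]2)c1`

Is the hydrogen on the ring carbon that carries the pyridyl group at its most positive at the transition state, of the three places along the path?

As drawn, the starting material is a cyclopentadiene whose one saturated ring carbon holds a hydrogen and a pyridyl group. In the product that hydrogen sits on the neighbouring ring carbon, and the pyridyl group is attached to a double bond of the diene. H2-C2 breaks and H2-C6 forms.

Atom by atom, the IAO charge, at B3LYP-D3(BJ)/def2-SVP, in e at the reactant end of the path, then at the transition state, then at the product end: H2 0.15, 0.26, 0.16; C2 -0.11, -0.06, 0.00; C1 -0.15, -0.20, -0.15; C3 -0.15, -0.15, -0.15; C8 -0.15, -0.19, -0.14; C6 -0.15, -0.19, -0.25.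

H2 is the migrating hydrogen, bonded to the pyridyl-bearing carbon C2 on the left of the drawing and to the adjacent ring carbon C6 on the right, and H2 is more positive at the transition state than at either end of the path: by 0.11 e than at the reactant end, by 0.10 e than at the product end.

Summed without regard to sign, the charge on the named atoms is larger at the transition state than at either end of the path.

The Wiberg bond orders (IAO basis, at B3LYP-D3(BJ)/def2-SVP) of the bonds that change, again at the reactant end of the path, the transition state and the product end: H2-C6 0.01, 0.41, 0.92; H2-C2 0.90, 0.46, 0.00; C2-C1 1.01, 1.30, 1.69; C3-C8 1.12, 1.42, 1.79; C1-C3 1.82, 1.49, 1.15; C8-C6 1.82, 1.41, 1.04.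

C2 and C6 are direct neighbours in the five-membered ring, and H2 passes from one to the other. For H2-C2 and H2-C6, the bonds that form or break have come about equally far at the transition state: between 44% and 49% of their change in bond order.

A synchronicity of 1 would mean that the bonds that form or break (H2-C6 and H2-C2) have all gone through the same share of their change in bond order at the transition state; it is 0.94, and the bonds that only change their order are not counted in it.

For this hydrogen migration around the cyclopentadiene ring, with the pyridyl group kept on C2 throughout, the calculation gives a barrier in electronic energy above the reactant at its lowest located minimum at ωB97M-V/def2-TZVP//B3LYP-D3(BJ)/def2-SVP in the gas phase that comes to 24.6 kcal/mol.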